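The bonds to make and break are all in the labels of `CC(=O)[C:9]#[N+:6][O-:1].C[C:2]#[C:4]c1cccnc1>>CC(=O)[c:9]1[n:6][o:1][c:2](C)[c:4]1-c1cccnc1`. As drawn, from left to right, this step is a 1,3-dipolar cycloaddition of a nitrile oxide to an alkyne. C9-C4 and O1-C2 are the two new bonds on the product side. No pair of atoms joined on the left is parted on the right; what goes is one bond out of each of two triple bonds. C9-N6 drops to a double bond, and C4-C2 drops to a double bond. On the left stand two separate molecules. One is built on a chain of three atoms, C9, N6 and O1: C9 is triply bonded to N6, N6 carries a formal positive charge, and O1, singly bonded to N6, carries a formal negative charge. C9 also holds an acetyl group, a ketone carbonyl with a methyl group on it. The other molecule is an alkyne with C2 triply bonded to C4. C2 carries a methyl group, and C4 carries a pyridine ring, attached through a ring carbon with one carbon between it and the pyridine nitrogen. On the right stands one molecule, an isoxazole, with a five-membered ring of O1, N6, C9, C4 and C2 and no formal charges. Its ring carbons carry the acetyl group on C9, the pyridine ring on C4 and the methyl group on C2. The acetyl and pyridine groups sit on neighbouring carbons, and the methyl-bearing carbon is bonded to the ring oxygen O1. By reaction energy is meant the difference between the separate, relaxed molecules of the two sides; the geometries come from B3LYP-D3(BJ)/def2-SVP and stay the same at both levels; the comparison is of electronic energies in the gas phase. This step's reaction energy is -81.4 kcal/mol at B3LYP-D3(BJ)/def2-SVP and -86.4 kcal/mol at ωB97M-V/def2-TZVP; the shift is -5.0 kcal/mol. Within the class, over 231 counted steps, the shift has a median of -3.5 kcal/mol, eight of ten from -4.5 kcal/mol to -2.6 kcal/mol; this step, one of those counted, lies under that span. For a further step in this class, the reaction energy at ωB97M-V/def2-TZVP is estimated as the one at B3LYP-D3(BJ)/def2-SVP less 3.5 kcal/mol, give or take 1.0 kcal/mol, that span's farthest reach from its median; what the margin covers is the shift's spread among the counted steps, not the error of either level. On this step: -81.4 kcal/mol less 3.5 kcal/mol gives -84.9 kcal/mol; at ωB97M-V/def2-TZVP the calculation gives -86.4 kcal/mol; the difference, 1.5 kcal/mol, is outside the margin.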